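Student: How high is the barrier for this elimination from `CC(C)[N+](C)(C)[O-]`, and what does its transition state look like?

Tutor: Let us begin where a forecaster began who saw only the structures. The forecaster pictured the oxide oxygen reaching back to a hydrogen of the neighbouring methyl group. Before following that thought, read the drawing yourself. The whole change is `C[C@H:2]([CH3:9])[N+:7](C)(C)[O-:1]>>C[CH:2]=[CH2:9].C[N:7](C)[OH:1]`. O1 carries a formal negative charge and sits on N7, which carries a formal positive charge. N7 is bonded to C2, C2 to C9, and C9 holds H9. Going round from O1 through N7, C2 and C9 to H9 gives a ring of five atoms. Within that ring H9-O1 forms, H9-C9 breaks and C2-N7 breaks. C9-C2 rises to a double bond. The products are propene, `C=CC`, and the neutral hydroxylamine `CN(C)O`.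

Now the forecaster's reasoning. The forecaster reasoned that an oxygen with a full negative charge should act as a strong internal base. It reasoned that the positive charge on nitrogen should weaken the bond from C2 to N7. The forecaster thought that the methyl hydrogen would have no special acidity. From these points it expected a climb that would be neither slight nor severe for an elimination within one molecule. On geometry, the forecaster pictured the hydrogen roughly midway between C9 and O1. It expected the bond from C2 to N7 to be stretched but still partly intact. The forecaster argued that making and breaking would be in balance and that the energy released would be small, so it guessed a central transition state.

Next, what the calculation gives, starting with the geometry. At the start it places H9-C9 at 1.10 Å at the reactant end of the path and C2-N7 at 1.55 Å. The saddle point shows H9-O1 at 1.28 Å and H9-C9 at 1.33 Å and C2-N7 at 2.13 Å at the transition state. The new bond to oxygen ends as H9-O1 at 0.97 Å at the product end of the path.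

Lengths say where the atoms are; bond orders say how the electrons have moved. A word on definitions: bond orders are Wiberg bond orders in the IAO basis and charges are IAO charges, at B3LYP-D3(BJ)/def2-SVP. For the hydrogen on its way, H9-C9 has made 49% of its change in bond order at the transition state, and H9-O1 has made 48% of its change in bond order. For the leaving nitrogen, C2-N7 has made 58% of its change in bond order. The calculation also finds a bond order of 1.36 for C9-C2. Over the whole ring, on average the three forming and breaking bonds stand at 52% of their change in bond order, and the calculation gives a synchronicity of 0.94 at the transition state.

The charges tell of the two formal charges being cancelled. On oxygen the calculation gives a charge of -0.72 e on O1 at the reactant end of the path and a charge of -0.50 e on O1 at the transition state. On nitrogen it gives a charge of 0.28 e on N7 at the reactant end of the path and a charge of 0.10 e on N7 at the transition state.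

Now your question about the height can be taken up. The convention comes before any energy: barriers are counted from the minimum at the reactant end of the path; unless something else is named they are given in electronic energy, in the gas phase, at B3LYP-D3(BJ)/def2-TZVP//B3LYP-D3(BJ)/def2-SVP. The calculation gives a barrier of 21.4 kcal/mol in electronic energy above the minimum at the reactant end of the path at B3LYP-D3(BJ)/def2-TZVP//B3LYP-D3(BJ)/def2-SVP in the gas phase. For the whole step it gives a reaction energy of -0.3 kcal/mol in electronic energy between the minima at the two ends of the path at B3LYP-D3(BJ)/def2-TZVP//B3LYP-D3(BJ)/def2-SVP in the gas phase.

What remains is to hold each guess against these values. On the height of the climb, the blind forecast of 27.0 kcal/mol for the barrier in electronic energy above the minimum at the reactant end of the path at B3LYP-D3(BJ)/def2-TZVP//B3LYP-D3(BJ)/def2-SVP in the gas phase came out 5.6 kcal/mol too high. On the bond that gives up the hydrogen, the blind forecast of 1.36 Å for H9-C9 at the transition state came out 0.03 Å too long, which counts as a hit. On the bond to the leaving nitrogen, the forecast of 2.05 Å for C2-N7 came out 0.08 Å too short, which counts as a hit. On the place of the saddle point along the path, the blind forecast that the transition state would be central holds: this is a central transition state.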